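`C=C[C:4](C(=O)OC)=[N+:3]=[N-:9].FC(F)(F)[C:5]#[CH:2]`

Two bonds to make, C4-C5 and N9-C2, and two to bring down in bond order, C4-N3 and C5-C2, all in `C=C[C:4](C(=O)OC)=[N+:3]=[N-:9].FC(F)(F)[C:5]#[CH:2]>>C=C[C@@:4]1(C(=O)OC)[N:3]=[N:9][CH:2]=[C:5]1C(F)(F)F`. As drawn, from left to right, this step is a 1,3-dipolar cycloaddition of a diazo compound to an alkyne.

Notes for later, starting with the left-hand molecule, `C=C[C:4](=[N+:3]=[N-:9])C(=O)OC`. Its carbon C4 carries a vinyl group and a methyl ester group, attached through the carbonyl carbon, and it has a double bond to N3. N3 is drawn with a formal plus charge and has a double bond on to N9, the end nitrogen, drawn with a formal minus charge. N9 carries nothing else. The three-atom chain C4, N3, N9 is the part that reacts, and the vinyl and ester groups are substituents on its carbon end.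

The partner, `[CH:2]#[C:5]C(F)(F)F`, is small: a triple bond between C5 and C2. C2 carries one hydrogen, and C5 carries the trifluoromethyl group.

Now the pairing, read off the labels. C4 joins C5, the alkyne carbon with the trifluoromethyl group. N9 joins C2, the alkyne carbon with the hydrogen. C4-N3 drops to a single bond, and C5-C2 drops to a double bond. As drawn, no bond breaks outright, and no atom is lost.

The product, `C=C[C@@:4]1(C(=O)OC)[N:3]=[N:9][CH:2]=[C:5]1C(F)(F)F`, has a new five-membered ring of C4, N3, N9, C2 and C5, and its formal charges are gone. C4 now bears four different partners: the vinyl group, the ester group, N3 and C5. It is drawn with one configuration. In the ring, N3 and N9 are a double-bonded pair.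

Electronic energies in the gas phase, barriers from the separated molecules; both levels on geometries from B3LYP-D3(BJ)/def2-SVP. 11.7 kcal/mol at B3LYP-D3(BJ)/def2-SVP, 16.8 kcal/mol at B3LYP-D3(BJ)/def2-TZVP: this step's barrier moves by +5.1 kcal/mol between the two. Of its class 226 steps are computed alike: for them that move has a median of +2.8 kcal/mol, and eight of ten lie between +1.8 kcal/mol and +4.6 kcal/mol: this step lies over the upper end of that span. Add the class's median to a barrier at B3LYP-D3(BJ)/def2-SVP: in eight of ten or more of these steps the sum lay within 1.8 kcal/mol of the barrier at B3LYP-D3(BJ)/def2-TZVP; on a next step of the class allow for as much. Held against this step: the sum, 14.5 kcal/mol, lies 2.3 kcal/mol from the barrier at B3LYP-D3(BJ)/def2-TZVP, 16.8 kcal/mol: outside the allowance.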